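`C/[CH:1]=[CH:8]\[N:4]=[CH:7]/O`

What has to be made and broken among C1, C8, N4 and C7 in `C/[CH:1]=[CH:8]\[N:4]=[CH:7]/O>>C[CH:1]1[CH:7](O)[N:4]=[CH:8]1`? The class of this step gathers steps that start from one molecule, drawn from a public data set and recomputed at one level, in each of which, as here, a carbon-carbon bond forms, a carbon-nitrogen single bond becomes a double bond, a carbon-carbon double bond becomes a single bond and a carbon-nitrogen double bond becomes a single bond. In the steps of one class the same bonds change and the same ones share an atom; the members have at most 10 non-hydrogen atoms.

Now read the reactant with me. It is an open chain. C1 bears a methyl group and a hydrogen and is double-bonded to C8; C8 bears a hydrogen and is single-bonded to N4; N4 carries no hydrogen and is double-bonded to C7; C7, at the other end, bears a hydrogen and a hydroxyl group. You have one molecule and four reacting atoms in a row. Which atoms join? C1 and C7, the two ends of that row: C7-C1 forms, and it is the one new bond you have to draw. What becomes of the two double bonds? C8-C1 drops to a single bond, C7-N4 drops to a single bond, and C8-N4 rises to a double bond. Does any bond break outright? Look at your drawing: none does. What is new in the product? A four-membered ring of C1, C7, N4 and C8, in which C1 and C7, joined by the new bond, bear the methyl group and the hydroxyl group, each beside a hydrogen.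

In this class one molecule passes through the saddle point; level, geometries and harmonic frequencies: B3LYP-D3(BJ)/def2-SVP, gas phase; both barriers count from the minimum at the reactant end of the path. The zero-point energy is the vibrational energy left at absolute zero; the saddle point's share less the starting point's is added to the electronic barrier. This step's barrier: 60.1 kcal/mol in electronic energy, 58.7 kcal/mol with zero-point energy; the correction is -1.4 kcal/mol. Over 190 counted steps of the class: a median correction of -0.9 kcal/mol, -1.7 kcal/mol to -0.4 kcal/mol for four in five; this step's correction lies inside that range. The rule to carry over: electronic barrier less 0.9 kcal/mol gives the barrier with zero-point energy, within 0.8 kcal/mol for at least four in five counted steps. Tried on this step: 60.1 kcal/mol with 0.9 kcal/mol taken off comes to 59.2 kcal/mol; the calculation gives 58.7 kcal/mol: 0.5 kcal/mol off, inside the margin.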